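How far along its path does the saddle point of this reaction lie, and where does that stand among reactions of its kind?

Let us begin at the reactant end of the path, before any bond has started to change. Two separate molecules stand there, and the whole change as drawn reads `CC(=O)/[CH:9]=[N+:4](/C)[O-:6].CC(=O)O[CH:5]=[CH2:7]>>CC(=O)O[C@@H:5]1[C@H:9](C(C)=O)[N:4](C)[O:6][CH2:7]1`.

As drawn, from left to right, this step is a 1,3-dipolar cycloaddition of a nitrone to an alkene.

Take the nitrone on its own, `CC(=O)/[CH:9]=[N+:4](/C)[O-:6]`. Its three reacting atoms run C9, N4, O6. C9 is joined to N4 by a double bond. N4 carries a formal positive charge, and O6, joined to N4 by a single bond, carries a formal negative charge. C9 bears one hydrogen and an acetyl group, so a carbonyl carbon stands directly next to this reacting carbon. N4 bears a methyl group, and O6 bears nothing further.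

Now the alkene, `CC(=O)O[CH:5]=[CH2:7]`. Its double bond joins C5 and C7. C5 bears one hydrogen and the oxygen of an acetate ester group, so that oxygen sits directly on a reacting atom. C7 is a methylene end, with two hydrogens and no other group.

What has to change between the two ends of the path? Two bonds form. C9-C5 forms between the carbon of the nitrone and the ester-bearing carbon of the alkene. O6-C7 forms between the oxygen of the nitrone and the methylene end. Nothing comes apart: C9-N4 drops to a single bond, and C5-C7 drops to a single bond. N4 and O6 stay bonded, drawn with a single bond on both sides, and the formal charges on these two atoms are gone from the product.

The product, `CC(=O)O[C@@H:5]1[C@H:9](C(C)=O)[N:4](C)[O:6][CH2:7]1`, holds a ring of five atoms, running O6, C7, C5, C9, N4 and back to O6. C5 ends up bonded to C9, C7, the ester oxygen and a hydrogen. C9 ends up bonded to C5, N4, the acetyl carbon and a hydrogen. The methyl group stays on N4, and C5 and C9 are both stereocentres as drawn.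

The transition state of this path is exo, with the carbonyl of the acetyl group on C9 turned s-trans to the C9-N4 double bond, and in it the reacting atoms form a ring of five atoms.

At B3LYP-D3(BJ)/def2-SVP in the gas phase: electronic energies, counted from the complex of the two partners; a bond's progress is the share made of its change in Wiberg bond order between the path's two ends. The step has a barrier of 19.3 kcal/mol and a reaction energy of -15.6 kcal/mol. At the saddle point C9-C5 measures 2.21 Å (bond order 0.38) and O6-C7 measures 1.99 Å (bond order 0.43). At the saddle point the two forming bonds have come 43% of their way on the mean; its class, 415 steps computed alike, has a median of 39%, with eight of ten from 30% to 42%: this step lies at the upper edge of that span, within a point of its end. Halved at the median of their reaction energies, -20.9 kcal/mol, these steps show a median of 37% at the saddle points of the more downhill half and of 41% in the other half: in this class the bonds have come less far at the saddle points of the more downhill steps; this step is of the less downhill half. Three classes, computed alike and ordered by their median reaction energies, each with that median and, behind it, the median of how far the bonds have come at its saddle points: 78 steps of the kind a Diels-Alder reaction with an alkyne as the dienophile: -54.9 kcal/mol, 29%; this step's own class, 415 steps: -20.9 kcal/mol, 39%; 44 steps of the kind a loss of carbon dioxide from a 1,3,4-oxathiazol-2-one to a nitrile sulfide: +8.6 kcal/mol, 62%. Eight of ten or more of the steps of this step's class keep within 9 points of its median; allow for as much on a next step of the class; less far the more downhill that next step is.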